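`C/[N:2]=[C:3](C)/[C:4](C)=[C:5](\N)O`

The bonds to be made and broken at N2, C3, C4 and C5 are read from the drawn reaction, `C/[N:2]=[C:3](C)/[C:4](C)=[C:5](\N)O>>C[N:2]1[C:3](C)=[C:4](C)[C:5]1(N)O`. What changes in this step is this: a carbon-nitrogen bond forms, a carbon-carbon single bond becomes a double bond, a carbon-carbon double bond becomes a single bond and a carbon-nitrogen double bond becomes a single bond; the class of this step holds steps that start from one molecule, taken from a public data set and computed anew, that share one pattern of such changes with it. Of a structure only the changing bonds, and which of them have an atom in common, decide on membership; 9 non-hydrogen atoms is the largest member's size. The one bond to be made is C5-N2, and none is broken outright: C5-C4 drops to a single bond, C3-C4 rises to a double bond, and C3-N2 drops to a single bond. The reactant is a single open-chain molecule in which a double bond from N2 to C3 and a double bond from C4 to C5 stand on either side of the single bond between C3 and C4. N2 bears a methyl group, C3 and C4 bear one methyl group each, and C5, the other end of the chain, bears an amino group and a hydroxyl group. At the saddle point N2, C3, C4 and C5 form a ring of four atoms. The product is a four-membered ring of one nitrogen and three carbons, with its double bond between the two methyl-bearing carbons; N2 now bears three single bonds, and C5 bears four, to N2, C4, the amino group and the hydroxyl group. Both barriers count from the minimum at the reactant end of the path, at B3LYP-D3(BJ)/def2-SVP in the gas phase, with geometries and harmonic frequencies of that level; in this class one molecule passes through the saddle point. The energy that vibrations keep at absolute zero, the zero-point energy, differs between starting point and saddle point: that difference is added to the electronic barrier. With zero-point energy the barrier of this step reads 37.9 kcal/mol, in electronic energy 38.9 kcal/mol: they differ by the correction, -1.0 kcal/mol. The class is counted over 212 steps: their median correction is -1.3 kcal/mol, and four in five of them fall between -2.0 kcal/mol and -0.8 kcal/mol; the step told here lies inside that range. A margin of 0.7 kcal/mol around the electronic barrier less 1.3 kcal/mol took in at least four in five of these steps: keep it for a further step. On this step the rule predicts 37.6 kcal/mol, the calculation finds 37.9 kcal/mol, 0.3 kcal/mol away, inside the margin.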